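`Fc1c(F)c(F)c(/[CH:1]=[S+:5]/[O-:4])c(F)c1F.CS[CH:7]=[CH2:3]>>CS[C@H:7]1[O:4][S:5][C@H:1](c2c(F)c(F)c(F)c(F)c2F)[CH2:3]1`

`Fc1ccc(/[CH:1]=[S+:5]/[O-:4])cc1.CS[CH:7]=[CH2:3]>>CS[C@@H:7]1[O:4][S:5][C@@H:1](c2ccc(F)cc2)[CH2:3]1`

The two reactions shown share their class: either one, taken from left to right as drawn, is a 1,3-dipolar cycloaddition of a sulfine (a thiocarbonyl oxide) to an alkene.

The same alkene stands on the left-hand side of the pentafluorophenyl member and of the 4-fluorophenyl member: C3 is its methylene end, and C7 carries one hydrogen and the methylthio group. Beside the alkene stands a sulfine in each case. Its C1 carries one hydrogen and an aryl group and is double-bonded to S5, and S5, with a formal positive charge, is bonded to O4, with a formal negative charge. The right-hand side of each member is one neutral molecule with a saturated five-membered ring, which runs from C1 through S5, O4, C7 and C3 back to C1. Two bonds form: C1-C3 and O4-C7. C1-S5 drops to a single bond, and C3-C7 drops to a single bond. The formal charges on S5 and O4 are absent on the right-hand side. The one group that is changed is the aryl group. In the pentafluorophenyl member, fluorine stands on all five free ring carbons; in the 4-fluorophenyl member, one fluorine stands on the ring carbon opposite the attachment to C1, and hydrogen stands on the other four. On the left-hand side this group sits directly on C1, an atom whose bonds change. On the right-hand side it sits on that same atom, now a ring carbon joined to S5 and C3.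

Lower means more negative or less positive, and a lower member is named only where the two differ by more than 1.0 kcal/mol; neither the kind of energy nor the level changes: each number is an electronic reaction energy at B3LYP-D3(BJ)/def2-SVP; the structures of reactants and products were optimised once, in the gas phase, and both media use them; both reaction energies are defined alike: the difference between the separate, relaxed molecules of the two sides, with the left-hand side subtracted. The reaction energies in the gas phase are -44.6 kcal/mol (the pentafluorophenyl member) and -44.2 kcal/mol (the 4-fluorophenyl member): a difference of 0.4 kcal/mol, too close to call. In a conductor-like polarizable continuum model of acetonitrile the reaction energy of the pentafluorophenyl member is -42.2 kcal/mol and that of the 4-fluorophenyl member -40.8 kcal/mol: the pentafluorophenyl member is lower in reaction energy by 1.4 kcal/mol. On paper, the 4-fluorophenyl member's reaction forwards and the pentafluorophenyl member's backwards add up to an exchange, whose energy is the 4-fluorophenyl member's reaction energy less the pentafluorophenyl member's. The step from the gas phase to the conductor-like model of acetonitrile changes the reaction energy of the pentafluorophenyl member by +2.4 kcal/mol and that of the 4-fluorophenyl member by +3.4 kcal/mol: the difference goes from +0.4 kcal/mol to +1.4 kcal/mol, a change of 1.0 kcal/mol. Within the class (480 counted pairs from 376 reactions), this change of medium shifts a reaction energy by 3.4 kcal/mol and the difference within a pair by 0.6 kcal/mol, median sizes; in eight pairs out of ten the difference changes by at most 1.1 kcal/mol; a lower member is named in the gas phase in 374 pairs; in the conductor-like model of acetonitrile that member stays lower in 338, gives way in none, and the call is too close in 36; this pair is one of the pairs counted for the class. If a further pair from the class is to be judged, the difference in the gas phase serves as the estimate in the conductor-like model of acetonitrile, to within 1.1 kcal/mol eight times out of ten; in 338 of the 374 ranked pairs the lower member stays the same; single reaction energies are shifted at least twice as much, 3.4 kcal/mol against 0.6 kcal/mol in the median; the accuracy of the continuum model is not what these counts test. The rule, applied to this pair, misses by 1.0 kcal/mol, within the 1.1 kcal/mol allowed; the call is too close in the gas phase; in the conductor-like model of acetonitrile the lower reaction energy belongs to the pentafluorophenyl member.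

How often such an estimate holds was counted on some computed cases of the class; for further cases it may hold less often.

The def2-SVP basis is too small for the bonds of oxidised sulfur. With the geometries unchanged, a better level, ωB97M-V/def2-TZVP, gives gas-phase reaction energies of -37.5 kcal/mol for the pentafluorophenyl member and -37.5 kcal/mol for the 4-fluorophenyl member.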